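`Fc1cccc([CH2:6][OH:7])c1.COC[N:1]=[CH2:8]`

Notes to self on this step. C6 is a benzylic carbon: it bears the aryl ring with the fluorine in the meta position, the hydroxyl oxygen O7, the hydrogen H6 and one other hydrogen. O7 carries H7. On the other partner, N1 bears the methoxymethyl group and is double-bonded to C8, a methylene end. The whole step as drawn: `Fc1cccc([CH2:6][OH:7])c1.COC[N:1]=[CH2:8]>>Fc1cccc([CH:6]=[O:7])c1.COC[NH:1][CH3:8]`. As drawn, from left to right, this step is an uncatalysed transfer of two hydrogens from an alcohol to an imine.

Bonds to keep track of: H6-C8 and H7-N1 form, while H6-C6 and O7-H7 break. C6-O7 rises to a double bond and C8-N1 drops to a single bond. So H6 goes from C6 to C8, and H7 goes from O7 to N1.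

The forecaster expected the shift of H6 from C6 to C8 to cost the most. The forecaster judged C8 to be only weakly electrophilic, with no activation from the methoxymethyl group on N1. It reasoned that the aryl ring should help C6 but that the meta fluorine should make the release of H6 slightly harder. The forecaster reasoned from these points to a figure for the barrier. The forecaster thought that H6 would move first, since N1 would become basic enough to take H7 completely only once C8 had gained hydride character. The transition state should be central, with H7 still close to O7. The path should run in two stages through a single transition state, with H6 moving in the first stage and H7 finishing in the second.

Now the calculation. The level is B3LYP-D3(BJ)/def2-SVP in the gas phase, the energies are given in electronic energy and a barrier is counted from the complex of the two partners, unless something else is named. Bond orders are Wiberg bond orders in the IAO basis.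

Take H6-C8 and O7-H7, with H7-N1 and H6-C6 beside them: at 25% of the stretch of the path in which the bonds change, the electronic energy at B3LYP-D3(BJ)/def2-SVP in the gas phase is 17.7 kcal/mol above the complex of the two partners, with H6-C8 at 1.73 Å (bond order 0.10), H7-N1 at 1.51 Å (0.20), H6-C6 at 1.12 Å (0.82), O7-H7 at 1.01 Å (0.68).

Where does the transition state lie? The transition state comes at 46% of the stretch of the path in which the bonds change. The blind forecast that the transition state would be central holds: the four forming and breaking bonds have made 47% of their change in bond order at the transition state, on average: by that measure (under 40% early, over 60% late) it is central; where it lies on the way, in per cent of the stretch, is another measure.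

Its height: the saddle point has a 35.5 kcal/mol barrier above the complex of the two partners, in electronic energy at ωB97M-V/def2-TZVP//B3LYP-D3(BJ)/def2-SVP in the gas phase. Beside it stands a 28.2 kcal/mol barrier above the complex of the two partners, in electronic energy at B3LYP-D3(BJ)/def2-SVP in the gas phase. The blind forecast of 33.0 kcal/mol for the barrier in electronic energy above the complex of the two partners at B3LYP-D3(BJ)/def2-SVP in the gas phase came out 4.8 kcal/mol too high.

Do the bonds change together or one after the other? The blind forecast that the path would run in two stages does not hold: along the path the bonds change in one stage. The sequence: the forecast that H6-C8 would change before O7-H7 along the path is one that the numbers lean against: they put O7-H7 ahead, though not by enough on every measure for a firm call. H6-C8 has made half of its change by 53% of the stretch of the path in which the bonds change, and O7-H7 has made half of its change by 44% of that stretch. At the transition state, O7-H7 is further along than H6-C8, and at the transition state, O7-H7 and H7-N1 are about equally far along. By these measures, H7 has moved further from O7 at the transition state than the forecaster expected.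

Back to H6-C6 and O7-H7: at 95% of the stretch of the path in which the bonds change, the electronic energy at B3LYP-D3(BJ)/def2-SVP in the gas phase is 3.5 kcal/mol above the complex of the two partners, with H6-C8 at 1.11 Å (bond order 0.88), H7-N1 at 1.02 Å (0.84), H6-C6 at 1.93 Å (0.05), O7-H7 at 1.75 Å (0.06). The path goes on beyond the point at 95% of that stretch: the energy there is still 14.1 kcal/mol above the minimum at the product end of the path. The calculation gives a reaction energy of -10.6 kcal/mol between the minima at the two ends of the path, in electronic energy at B3LYP-D3(BJ)/def2-SVP in the gas phase.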